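Notes to self on the proton shift in `C=[C:1]([CH2:7]O)[NH:5]C`. The bonds first: C7-H7 breaks and N5-H7 forms. That is the whole list as the structures are drawn. With labels the reaction is `C=[C:1]([NH:5]C)[CH2:7]O>>C=[C:1]([NH2+:5]C)[CH-:7]O`.

What the drawing tells me. C7 is the carbon that carries the hydroxyl group and H7. It is bonded to C1, the substituted carbon of the terminal alkene. C1 also holds N5, the nitrogen with a methyl group and one hydrogen of its own. So H7 moves from C7 to N5 across C1, and the reacting atoms H7, C7, C1 and N5 make a ring of four atoms at the transition state. The product `C=[C:1]([CH-:7]O)[NH2+:5]C` is drawn with a formal negative charge on C7 and a formal positive charge on N5, which now carries two hydrogens and the methyl group. The atom count is unchanged, and nothing leaves or joins the molecule.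

Questions to carry along the path. Does H7 let go of C7 and then attach to N5, or do the two events share the same stretch? Where on that stretch does the transition state lie? How high is it? And where does the energy stand at the product end of the stretch, with charges separated on either side of C1?

Conventions before any number. On bonding, bond orders are Wiberg bond orders in the IAO basis. On energies, what follows is electronic energy at B3LYP-D3(BJ)/def2-SVP in the gas phase wherever nothing else is named, with each barrier counted from the minimum at the reactant end of the path.

The sequence question comes up at once, with only two drawn changes to sort out. The calculation gives a plain statement on it: along the path C7-H7 and N5-H7 change together.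

Now to the top of the path. The things to look at there are the position of H7 between its two partners and what each contact to H7 still counts as a bond. In the calculation, at 64% of the stretch of the path in which the bonds change the electronic energy at B3LYP-D3(BJ)/def2-SVP in the gas phase is 80.5 kcal/mol above the minimum at the reactant end of the path, with N5-H7 at 1.21 Å (bond order 0.53), C7-H7 at 1.66 Å (0.29). I read the two lengths and the two bond orders side by side and leave it at that.

How high is the top, stated as a barrier? The path's own level gives an 80.5 kcal/mol barrier in electronic energy above the minimum at the reactant end of the path at B3LYP-D3(BJ)/def2-SVP in the gas phase. The check on the same geometries with the second functional gives an 80.2 kcal/mol barrier in electronic energy above the minimum at the reactant end of the path at ωB97M-V/def2-TZVP//B3LYP-D3(BJ)/def2-SVP in the gas phase.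

Last stop is the product end of the stretch. What to look at next: the length of the contact from H7 to N5, the distance from H7 back to C7, and the energy of the molecule once H7 has crossed. The calculation shows that at 100% of the stretch of the path in which the bonds change the electronic energy at B3LYP-D3(BJ)/def2-SVP in the gas phase is 75.1 kcal/mol above the minimum at the reactant end of the path, with N5-H7 at 1.06 Å (bond order 0.78), C7-H7 at 2.02 Å (0.07).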